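`C/[N:8]=[N+:1](\C)[N-:2]C(=O)C(F)(F)F.C/[CH:4]=[CH:6]/C`

N8-C4 and N2-C6 are the two bonds to be made in the reaction `C/[N:8]=[N+:1](\C)[N-:2]C(=O)C(F)(F)F.C/[CH:4]=[CH:6]/C>>C[N:8]1[N:1](C)[N:2](C(=O)C(F)(F)F)[C@@H:6](C)[C@@H:4]1C`. The step drawn here, read from left to right, is a 1,3-dipolar cycloaddition of an azimine to an alkene. N8-N1 is drawn double in the azimine `C/[N:8]=[N+:1](\C)[N-:2]C(=O)C(F)(F)F` and drops to a single bond in the product, and C4-C6, the double bond of the alkene `C/[CH:4]=[CH:6]/C`, drops to a single bond as well. The azimine is an open chain of three nitrogen atoms, N8, N1 and N2 in that sequence. N8 carries a methyl group and no formal charge. N1, the middle atom, carries the second methyl group and the formal positive charge. N2, the end atom, carries the formal negative charge and a trifluoroacetyl group, bonded through its carbonyl carbon. The alkene is a neutral hydrocarbon of four carbon atoms, with its two methyl groups drawn trans across the double bond; C4 and C6 each carry one methyl group and one hydrogen. The product `C[N:8]1[N:1](C)[N:2](C(=O)C(F)(F)F)[C@@H:6](C)[C@@H:4]1C` is a neutral five-membered ring of N8, N1, N2, C6 and C4, holding three adjacent nitrogen atoms and two adjacent carbon atoms. Neither N1 nor N2 carries a formal charge in it. There N8 has C4 as its third neighbour, N2 has C6 as its third neighbour, and C4 and C6 are drawn as stereocentres. One level serves throughout, B3LYP-D3(BJ)/def2-SVP, and the energies are electronic; every barrier is taken from the separated molecules; no structure was relaxed in a solvent model: each such model acts on the gas-phase geometries as they are. This step's barrier stands at 10.9 kcal/mol in a conductor-like polarizable continuum model of acetonitrile and at 10.8 kcal/mol in the SMD (solvation model based on density) continuum model of acetonitrile: a change of -0.1 kcal/mol. Taking the 224 counted steps of the class together, the same change of model shifts the barrier by -0.7 kcal/mol in the median, and by -1.2 kcal/mol to -0.3 kcal/mol in eight of ten; this step, itself counted, lies above that span. Where a further step of this class comes in, take 0.7 kcal/mol off the value in the conductor-like model of acetonitrile, and the result estimates that step's barrier in the SMD model of acetonitrile, the margin being 0.5 kcal/mol, the span's greatest distance from the median; the margin speaks of the shift alone and leaves open whether either model is right; the margin of this class is larger than half of its median shift (0.5 kcal/mol against 0.7 kcal/mol): in eight of ten counted steps the barrier shifts the same way, by -1.2 kcal/mol at one end and -0.3 kcal/mol at the other. For the step at hand, 10.9 kcal/mol less 0.7 kcal/mol gives 10.2 kcal/mol, and the calculation in the SMD model of acetonitrile has 10.8 kcal/mol; the two lie 0.6 kcal/mol apart, outside the margin; the barrier in the conductor-like model of acetonitrile, left as it is, lies 0.1 kcal/mol from the value computed in the SMD model of acetonitrile: nearer than the rule's estimate. On the same geometries the more reliable ωB97M-V/def2-TZVP puts this step's gas-phase barrier 9.0 kcal/mol higher than B3LYP-D3(BJ)/def2-SVP does.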